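Look at what sits on and next to the reacting atoms in `O=c1o[cH:4][c:5](Cl)[cH:3][cH:9]1.CC(=O)[C:6]#[CH:7]>>CC(=O)[C:6]1=[CH:7][C@H:4]2OC(=O)[C@@H:9]1[CH:3]=[C:5]2Cl`. The step drawn here, read from left to right, is a Diels-Alder reaction of a 2-pyrone with an alkyne. The pyrone ring holds an oxygen and, bonded to that oxygen, a carbonyl carbon. Which of its carbons react? C4 and C9. C4 carries a hydrogen and is bonded to the ring oxygen, and its neighbour C5 bears the chlorine. C9 carries a hydrogen and is bonded to the carbonyl carbon. And the other molecule? You have a terminal alkyne: C7 carries a hydrogen, and C6 bears an acetyl group. Which bonds form? Two of them, C9-C6 and C4-C7, and each joins a pyrone carbon to an alkyne carbon. What happens to the bonds around them? C5-C4 drops to a single bond, C9-C3 drops to a single bond, and C3-C5 rises to a double bond. C6-C7, a triple bond in the alkyne, is a double bond in the product. In the product, C4 and C9 are the two bridgehead carbons, and each is a stereocentre. All barriers rest on electronic energies from B3LYP-D3(BJ)/def2-SVP; as its zero a barrier has the separated molecules; the structures are the gas-phase ones throughout, and a solvent model is laid on them in single-point calculations. For this step a barrier of 12.0 kcal/mol in the gas phase stands beside one of 12.7 kcal/mol in a conductor-like polarizable continuum model of toluene, and the shift is +0.7 kcal/mol. With 389 steps of this class counted, eight of ten shifts lie from +0.3 kcal/mol to +1.2 kcal/mol, around a median of +0.7 kcal/mol; this step is one of the counted; it lies within that span. With a further step of the class in view, its barrier in the gas phase plus 0.7 kcal/mol stands for the one in the conductor-like model of toluene, in most cases within 0.5 kcal/mol, the farthest that the span runs from its median; the margin is on the shift alone, not on how true the continuum model is; at 0.5 kcal/mol the margin is over half of the median's 0.7 kcal/mol: the rule says which way the barrier shifts rather than how far. For the step at hand, 12.0 kcal/mol plus 0.7 kcal/mol gives 12.7 kcal/mol, the very value computed in the conductor-like model of toluene, to the tenth; had nothing been added, 0.7 kcal/mol would lie between the two.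

How often such an estimate holds was counted on some computed cases of the class; for further cases it may hold less often.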